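Can you walk me through this reaction along its path, from the reactant end to the product end?

Gladly, and we will go slowly, starting at the reactant end with the structures alone. The reaction as drawn is `[N-:3]=[N+:5]=[O:9].Fc1ccccc1C[C:8]#[CH:1]>>Fc1ccccc1C[c:8]1[n:3][n:5][o:9][cH:1]1`. As drawn, from left to right, this step is a 1,3-dipolar cycloaddition of nitrous oxide to an alkyne.

Read the left side atom by atom. The small molecule is a chain of three atoms: N3 at one end with a negative formal charge, N5 in the middle with a positive formal charge, and O9 at the other end. The second molecule ends in a carbon-carbon triple bond between C8 and C1. C1 carries the terminal hydrogen. C8 carries a methylene group, and that methylene group leads on to a benzene ring with a fluorine next to the point of attachment.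

Now read the right side. N3, N5 and O9 are still linked in that order, and the two ends of the chain are now tied to the former alkyne carbons: O9 to C1 and N3 to C8. The drawn product holds a five-membered ring made of C8, N3, N5, O9 and C1. The two bonds that form are O9-C1 and N3-C8, and the methylene group with its fluorinated ring stays on C8.

We need two conventions for the numbers that come. Unless something else is named, an energy here is an electronic energy at B3LYP-D3(BJ)/def2-SVP in the gas phase and a barrier is counted from the complex of the two partners. Bond orders are Wiberg bond orders in the IAO basis and charges are IAO charges.

Take the two pairs of atoms that have to join, O9-C1 and N3-C8. 4% of the way along the stretch of the path in which the bonds change, the electronic energy at B3LYP-D3(BJ)/def2-SVP in the gas phase lies 18.8 kcal/mol above the complex of the two partners; O9-C1 measures 2.38 Å (bond order 0.07), N3-C8 measures 2.37 Å (0.08).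

Where does the transition state lie? The transition state comes at 33% of the stretch of the path in which the bonds change. And how far have the two forming bonds come at that point? The two forming bonds have made 27% of their change in bond order at the transition state, on average: by that measure (under 40% early, over 60% late) it is early; where it lies on the way, in per cent of the stretch, is another measure. How high is it? The climb comes out as a barrier of 27.4 kcal/mol at B3LYP-D3(BJ)/def2-SVP in the gas phase, in electronic energy, above the complex of the two partners. Beside it stands a barrier of 31.3 kcal/mol at ωB97M-V/def2-TZVP//B3LYP-D3(BJ)/def2-SVP in the gas phase, in electronic energy, above the complex of the two partners.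

Look at O9-C1 and N3-C8 once more. 50% of the way along the stretch of the path in which the bonds change, the electronic energy at B3LYP-D3(BJ)/def2-SVP in the gas phase lies 22.4 kcal/mol above the complex of the two partners; O9-C1 measures 1.96 Å (bond order 0.51), N3-C8 measures 1.86 Å (0.62). The point at 50% of that stretch is not the path's end: its energy stands 63.7 kcal/mol above the minimum at the product end of the path. The calculation gives a -41.3 kcal/mol reaction energy at B3LYP-D3(BJ)/def2-SVP in the gas phase, in electronic energy, between the minima at the two ends of the path.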